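`C[C:3]#[N+:10][CH-:5]/[C:6](C)=[C:1](/c1ccccc1)[CH3:7]`

The bond to be made is H7-C3 and the bond to be broken is H7-C7, in the reaction `C[C:3]#[N+:10][CH-:5]/[C:6](C)=[C:1](/c1ccccc1)[CH3:7]>>C/[CH:3]=[N:10]/[CH:5]=[C:6](/C)[C:1](c1ccccc1)=[CH2:7]`. The step drawn here, read from left to right, is a [1,6] shift of hydrogen from a methyl group, cis to the dipole on the far carbon of the vinyl group, to the nitrile carbon of a C-vinyl nitrile ylide, giving a 2-azatriene. In the reactant, C3 carries a methyl group and a triple bond to N10, which bears a formal positive charge. C5 bears one hydrogen and the formal negative charge, and it is singly bonded to N10 and to C6. C6 carries a second methyl group and a double bond to C1. C1 carries the phenyl group and the methyl carbon C7, which holds H7 among its three hydrogens. The chain that H7 crosses runs through C7, C1, C6, C5, N10 and C3. In the product `[CH2:7]=[C:1](/[C:6](C)=[CH:5]\[N:10]=[CH:3]\C)c1ccccc1`, C3 bears the former H7 beside its methyl group and a double bond to N10. C7-C1 rises to a double bond, with C7 now a methylene end, C6-C5 rises to a double bond, and C1-C6 drops to a single bond. As drawn, the product carries no formal charge. Geometries from B3LYP-D3(BJ)/def2-SVP; on them electronic energies in the gas phase, barriers from the reactant at its lowest located minimum. Between B3LYP/def2-SVP and B3LYP-D3(BJ)/def2-SVP this step's barrier moves by -1.7 kcal/mol: from 13.0 kcal/mol to 11.3 kcal/mol. Computed alike, 166 steps of its class show a median move of -1.9 kcal/mol; eight of ten are found in the span from -3.2 kcal/mol to -0.7 kcal/mol: this step lies inside that span. For a next step computed alike, put the B3LYP-D3(BJ)/def2-SVP barrier at the B3LYP/def2-SVP barrier plus the class's median, allowance 1.3 kcal/mol: in the class itself that held for eight of ten or more of the steps. With nothing added this step's barriers at B3LYP/def2-SVP and at B3LYP-D3(BJ)/def2-SVP lie 1.7 kcal/mol apart; the sum with the median is 11.1 kcal/mol, 0.2 kcal/mol the distance left: within the allowance. This step is itself among the 166 steps counted.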